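The bonds to look for stand in this reaction: `c1cncc(-c2cccc([C:2]3=[CH:1][C:8](=[O:6])[C:10](=[O:7])[O:4]3)c2)c1>>c1cncc(-c2cccc([C:2]([CH:1]=[C:8]=[O:6])=[O:4])c2)c1.[C-:10]#[O+:7]`. O4-C10 breaks, and C10-C8 breaks.

As drawn, from left to right, this step is a loss of carbon monoxide from a furan-2,3-dione to an alpha-oxoketene.

I read the ring now. C2, C1, C8, C10 and O4 make up a five-membered ring as drawn. C10 carries O7 and is bonded to C8 and O4. I cut both of those ring bonds, so C10 leaves with O7 as carbon monoxide, and C10-O7 rises to a triple bond. What remains is an open chain on C2. O4 stays on C2, and O4-C2 rises to a double bond. C1-C2 drops to a single bond. C8-C1 rises to a double bond. C8 now ends with double bonds to both C1 and O6. The rest of the molecule, the two linked six-membered rings, is drawn alike on both sides.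

That settles the structures. Now I need energies. The saddle point and the minima on both sides were optimised at B3LYP-D3(BJ)/def2-SVP. Every other level is a single point on those geometries. What does each of those levels do to the barrier? How high is the barrier at each one? And what does the reaction energy come to? I fix my convention before I answer. Unless something else is named, an energy here is an electronic energy at B3LYP-D3(BJ)/def2-SVP in the gas phase, and a barrier is counted from the reactant at its lowest located minimum.

I take the shifts by name, one functional after another, and within a name one basis set after another. The opening pair comes now. Set against B3LYP-D3(BJ)/def2-SVP, B3LYP/6-31G(d)//B3LYP-D3(BJ)/def2-SVP moves the barrier, counted from the reactant at its lowest located minimum, by 0.7 kcal/mol, which counts as about the same, both in electronic energy in the gas phase. Set against B3LYP-D3(BJ)/def2-SVP, B3LYP/def2-SVP//B3LYP-D3(BJ)/def2-SVP moves the barrier, counted from the reactant at its lowest located minimum, by 0.2 kcal/mol, which counts as about the same, both in electronic energy in the gas phase. Now the second name, with its two basis sets. Set against B3LYP-D3(BJ)/def2-SVP, PBE0-D3(BJ)/def2-SVP//B3LYP-D3(BJ)/def2-SVP raises the barrier, counted from the reactant at its lowest located minimum, by 6.3 kcal/mol, both in electronic energy in the gas phase. Set against B3LYP-D3(BJ)/def2-SVP, PBE0-D3(BJ)/def2-TZVP//B3LYP-D3(BJ)/def2-SVP raises the barrier, counted from the reactant at its lowest located minimum, by 4.1 kcal/mol, both in electronic energy in the gas phase. That leaves one level on my list. Set against B3LYP-D3(BJ)/def2-SVP, ωB97X-D/def2-SVP//B3LYP-D3(BJ)/def2-SVP raises the barrier, counted from the reactant at its lowest located minimum, by 4.6 kcal/mol, both in electronic energy in the gas phase.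

Those were the shifts. Now I want the barriers themselves, in the same order, with the geometry's own level at the head. With the saddle point and the minima on both sides kept as optimised at B3LYP-D3(BJ)/def2-SVP, the barrier in electronic energy above the reactant at its lowest located minimum in the gas phase comes to 28.3 kcal/mol at B3LYP-D3(BJ)/def2-SVP, 27.6 kcal/mol at B3LYP/6-31G(d), 28.5 kcal/mol at B3LYP/def2-SVP, 34.5 kcal/mol at PBE0-D3(BJ)/def2-SVP, 32.3 kcal/mol at PBE0-D3(BJ)/def2-TZVP and 32.9 kcal/mol at ωB97X-D/def2-SVP.

One question is left, and it concerns the two sides as drawn: the ring on the left, the open chain and carbon monoxide on the right. My list opens with a reaction energy in electronic energy between the separate, relaxed molecules of the two sides at B3LYP-D3(BJ)/def2-SVP in the gas phase that comes to 22.2 kcal/mol. The opening pair of names comes next, with a reaction energy in electronic energy between the separate, relaxed molecules of the two sides at B3LYP/6-31G(d)//B3LYP-D3(BJ)/def2-SVP in the gas phase that comes to 19.5 kcal/mol and a reaction energy in electronic energy between the separate, relaxed molecules of the two sides at B3LYP/def2-SVP//B3LYP-D3(BJ)/def2-SVP in the gas phase that comes to 19.1 kcal/mol. Then I write down a reaction energy in electronic energy between the separate, relaxed molecules of the two sides at PBE0-D3(BJ)/def2-SVP//B3LYP-D3(BJ)/def2-SVP in the gas phase that comes to 29.9 kcal/mol, and beside it a reaction energy in electronic energy between the separate, relaxed molecules of the two sides at PBE0-D3(BJ)/def2-TZVP//B3LYP-D3(BJ)/def2-SVP in the gas phase that comes to 25.1 kcal/mol. My list ends with a reaction energy in electronic energy between the separate, relaxed molecules of the two sides at ωB97X-D/def2-SVP//B3LYP-D3(BJ)/def2-SVP in the gas phase that comes to 22.2 kcal/mol. Outside that comparison, ωB97M-V/def2-TZVP, which benchmarks usually find more accurate, gives this step a barrier of 28.0 kcal/mol and a reaction energy of +14.1 kcal/mol on the same geometries.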